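In `COc1cccc([C@H:1]([CH:2]=[CH2:4])[S:7][C:9]#[N:6])c1>>COc1cccc(/[CH:1]=[CH:2]/[CH2:4][N:6]=[C:9]=[S:7])c1`, N6-C4 forms and S7-C1 breaks. As drawn, from left to right, this step is a [3,3]-sigmatropic rearrangement of an allylic cyanate or thiocyanate to an isocyanate or isothiocyanate.

What is the reactant? C1 is a stereocentre as drawn, and it carries a hydrogen, S7, the vinyl group made of C2 and C4, and an aryl ring with a methoxy group meta to C1. S7 is bonded to C9, and C9 is triple-bonded to N6: this is the thiocyanate group.

What is the product? C1 and C2 are joined by a trans double bond. C4 is a methylene end bonded to N6, and N6, C9 and S7 form the isothiocyanate group, with a double bond on each side of C9.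

What becomes of the other bonds among these atoms? C2-C4 drops to a single bond, and C1-C2 rises to a double bond. N6-C9 drops to a double bond, and C9-S7 rises to a double bond.

What shape do the reacting atoms take? At the saddle point, C1, C2, C4, N6, C9 and S7 form a ring of six atoms.

Every barrier here is an electronic energy at B3LYP-D3(BJ)/def2-SVP; each barrier stands above the reactant at its lowest located minimum; the geometries are those optimised in the gas phase, and a solvent model enters by single-point energies on them. In a conductor-like polarizable continuum model of acetonitrile this step's barrier is 11.0 kcal/mol; in the SMD (solvation model based on density) continuum model of acetonitrile it is 9.8 kcal/mol; the shift with the change of model is -1.2 kcal/mol. Looking at all 384 counted steps of this class, the shifts centre on a median of -0.7 kcal/mol, with eight of ten inside -1.3 kcal/mol to -0.3 kcal/mol; this step is one of the counted; it lies within that span. Where a further step of this class comes in, take 0.7 kcal/mol off the value in the conductor-like model of acetonitrile, and the result estimates that step's barrier in the SMD model of acetonitrile; the margin on that is 0.6 kcal/mol, the span's greatest distance from the median; the margin is on the shift alone, not on how true either model is; at 0.6 kcal/mol the margin is over half of the median's 0.7 kcal/mol: the rule says which way the barrier shifts rather than how far. Worked through for this step, 11.0 kcal/mol less 0.7 kcal/mol equals 10.3 kcal/mol; the calculation in the SMD model of acetonitrile gives 9.8 kcal/mol, a distance of 0.5 kcal/mol, inside the margin; the barrier in the conductor-like model of acetonitrile, left as it is, lies 1.2 kcal/mol from the value computed in the SMD model of acetonitrile. On the same geometries the more reliable ωB97M-V/def2-TZVP puts this step's gas-phase barrier 10.5 kcal/mol higher than B3LYP-D3(BJ)/def2-SVP does.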